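Which bonds have to be made and which broken, atom by atom, in `CCC[C:4]1=[CH:13][CH2:6][CH2:7][CH:12]=[C:8]1C.Cl[C:5]#[CH:11]>>CCC[c:4]1[cH:13][cH:6][cH:7][cH:12][c:8]1C.Cl[CH:5]=[CH2:11]`?

As drawn, from left to right, this step is a transfer of two hydrogens from a cyclohexadiene to an alkyne, drawn as one step.

New on the product side are H6-C11 and H7-C5; gone are H6-C6 and C7-H7. H6 passes from C6 to C11, and H7 passes from C7 to C5. The cyclohexadiene is a six-membered carbon ring, with C4, C13, C6, C7, C12 and C8 in that order around it. C4-C13 and C12-C8 are drawn as double bonds, joined through the single bond C8-C4. C4 carries a propyl group and C8 a methyl group. C6 and C7 are neighbours in the ring, and each carries two hydrogens, one of them the hydrogen that leaves. The ring product is a benzene ring, in which C6 and C7 carry one hydrogen each. The other reactant is chloroethyne: C5 carries the chlorine, C11 carries one hydrogen, and C11-C5 is a triple bond. Its product is chloroethene, with C11-C5 drawn as a double bond, so the chlorine-bearing C5 ends with one hydrogen and C11 with two.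

Reaction energies are differences between the separate, relaxed molecules of the two sides; both levels are run on one set of geometries, from B3LYP-D3(BJ)/def2-SVP; the energies are electronic, in the gas phase.

This step's reaction energy reads -55.6 kcal/mol at M06-2X/def2-TZVP and -56.4 kcal/mol at ωB97M-V/def2-TZVP; that is a shift of -0.8 kcal/mol.

Within the class, over 46 counted steps, the shift has its median at -0.8 kcal/mol; -1.2 kcal/mol to -0.2 kcal/mol holds eight of ten; this step is among those counted and lies inside that span.

For a further step of this class, the reaction energy at ωB97M-V/def2-TZVP is estimated as the one at M06-2X/def2-TZVP less 0.8 kcal/mol, allowing 0.6 kcal/mol (how far that span reaches from its median); the margin tells how well the one level can stand in for the other in this class, not how accurate either is; the margin, 0.6 kcal/mol, is more than half of the median's 0.8 kcal/mol: the rule tells which way the reaction energy shifts rather than by how much.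

On this step -55.6 kcal/mol less 0.8 kcal/mol gives -56.4 kcal/mol, which is the value computed at ωB97M-V/def2-TZVP to the tenth; if the 0.8 kcal/mol is left out, the gap comes to 0.8 kcal/mol.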